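How does `CSO` add across the triple bond of `C#Cc1ccccn1`, and where does its sulfur end up?

Good question: there are two answers to weigh, and both start from the very same pair of molecules. Begin with the labelled structures, `c1ccc([C:3]#[CH:7])nc1` and `C[S:1][OH:4]`. In the one with the ring, C3 carries the pyridine ring, C7 is the terminal carbon with its own hydrogen, and the triple bond joins the two. In the other, S1 bears a methyl group and O4, and O4 bears H4. Whichever way the addition goes, O4-H4 breaks and two new bonds form at the ends of the triple bond, while O4 stays on the sulfur. The paths differ in which carbon takes the sulfur and which takes H4.

One path is called sulfur at more substituted carbon. It is drawn as `c1ccc([C:3]#[CH:7])nc1.C[S:1][OH:4]>>C[S@:1]([C:3](c1ccccn1)=[CH2:7])=[O:4]`: C3-S1 forms, C7-H4 forms, and the product is `C=C(c1ccccn1)[S@@](C)=O`, with the ring and the sulfur on the same carbon. The rival is called sulfur at less substituted carbon. It is drawn as `c1ccc([C:3]#[CH:7])nc1.C[S:1][OH:4]>>C[S@@:1](/[CH:7]=[CH:3]/c1ccccn1)=[O:4]`: C7-S1 forms, C3-H4 forms, and the product is `C[S@](=O)/C=C/c1ccccn1`, with the sulfur on the terminal carbon and the ring on its neighbour.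

To follow them we need distances and bond orders, and by bond order is meant the Wiberg bond order in the IAO basis, at B3LYP-D3(BJ)/def2-SVP. What does each transition state look like, how high is each barrier, and what sets the two transition states apart?

Take the path with sulfur going to C3. The optimised structure has lengths of 1.66 Å for C7-H4 and 2.33 Å for C3-S1 and 1.06 Å for O4-H4 at the transition state of the sulfur at more substituted carbon path. In terms of bond order, C3-S1 stands at 44% of its change in bond order, while C7-H4 stands at 21% of its change in bond order and O4-H4 stands at 22% of its change in bond order.

Now the rival path, with sulfur going to C7. Its transition state has lengths of 1.48 Å for C3-H4 and 2.31 Å for C7-S1 and 1.14 Å for O4-H4 at the transition state of the sulfur at less substituted carbon path. Here C7-S1 stands at 49% of its change in bond order, while C3-H4 stands at 35% of its change in bond order and O4-H4 stands at 28% of its change in bond order.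

Next come the energies. Unless something else is named, barriers are counted from the separated molecules and given in electronic energy, in the gas phase, at ωB97M-V/def2-TZVP//B3LYP-D3(BJ)/def2-SVP. In the calculation, going from the sulfur at less substituted carbon path to the sulfur at more substituted carbon path lowers the barrier in electronic energy above the separated molecules at ωB97M-V/def2-TZVP//B3LYP-D3(BJ)/def2-SVP in the gas phase by 6.2 kcal/mol, from 13.5 kcal/mol to 7.3 kcal/mol. The sulfur at more substituted carbon path is favoured over the sulfur at less substituted carbon path, of the paths computed. Beside these stands a second pair of barriers: the barrier in electronic energy above the separated molecules at B3LYP-D3(BJ)/def2-SVP in the gas phase on the sulfur at less substituted carbon path, 8.0 kcal/mol, is higher than that on the sulfur at more substituted carbon path, 0.7 kcal/mol. And what of the two products? The reaction energy in electronic energy between the separate, relaxed molecules of the two sides at ωB97M-V/def2-TZVP//B3LYP-D3(BJ)/def2-SVP in the gas phase on the sulfur at less substituted carbon path, -35.2 kcal/mol, and that on the sulfur at more substituted carbon path, -34.4 kcal/mol, are about the same.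

Where do the transition states part? Start with their overall position: the transition state is early in both paths. Then look inside each one and ask which bond has come furthest. At the transition state of the sulfur at more substituted carbon path, C3-S1 is further along than C7-H4, and at the transition state of the sulfur at more substituted carbon path, C3-S1 is further along than O4-H4. As for the two bonds to H4, at the transition state of the sulfur at more substituted carbon path, O4-H4 and C7-H4 are about equally far along. On the rival path, C7-S1 is further along than O4-H4 at the transition state of the sulfur at less substituted carbon path.

The breaking bond is common to both paths, so it can be compared directly. The share of its change in bond order that O4-H4 has made at the transition state of the sulfur at more substituted carbon path, 22%, is smaller than that at the transition state of the sulfur at less substituted carbon path, 28%. In distance, O4-H4 at the transition state of the sulfur at less substituted carbon path, 1.14 Å, is longer than that bond at the transition state of the sulfur at more substituted carbon path, 1.06 Å.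

Does the O4-H4 distance at the transition state go along with the barrier?

In this pair the lower barrier in electronic energy above the separated molecules at ωB97M-V/def2-TZVP//B3LYP-D3(BJ)/def2-SVP in the gas phase goes with the shorter O4-H4 distance at the transition state.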